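`CC(=O)O[C@H]1C(C)(C)[C@@H:5]2[CH:2]=[CH:8][C@H:7]1[C:3](=O)[O:9]2`

C7-C3 and C5-O9 are the two bonds in question in `CC(=O)O[C@H]1C(C)(C)[C@@H:5]2[CH:2]=[CH:8][C@H:7]1[C:3](=O)[O:9]2>>O=[C:3]=[O:9].CC(=O)O[C@H]1C(C)(C)[CH:5]=[CH:2][CH:8]=[CH:7]1`.

As drawn, from left to right, this step is a retro-Diels-Alder loss of carbon dioxide from the bicyclic adduct of a 2-pyrone and an alkene.

What is on each side? The reactant side holds one molecule, the bicyclic lactone `CC(=O)O[C@@H]1[C@H:7]2[CH:8]=[CH:2][C@H:5]([O:9][C:3]2=O)C1(C)C`. Its bridgehead carbons, C5 and C7, are linked by three bridges of two atoms each: the alkene carbons C2 and C8, the lactone pair C3 and O9, and two saturated carbons. The product side holds two molecules. One is carbon dioxide, `O=[C:3]=[O:9]`, with C3 and O9 in it. The other is `CC(=O)O[C@@H]1[CH:7]=[CH:8][CH:2]=[CH:5]C1(C)C`, a six-membered carbon ring in which C5, C2, C8 and C7 form a conjugated diene.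

Which bonds are gone? C7-C3 breaks, and C5-O9 breaks. These are the two links between the lactone pair and the carbon ring.

Which bonds are new on the product side? No bond forms between atoms that were apart. The new bonds are double bonds between atoms already joined: C7-C8 rises to a double bond, C2-C5 rises to a double bond, and O9-C3 rises to a double bond. C8-C2 drops to a single bond.

What sits at the reacting atoms? C5 and C7 are stereocentres in the reactant, and each is an alkene carbon with one hydrogen in the diene. The ring carbon attached to C5 bears two methyl groups. The ring carbon attached to C7 bears an acetate ester group. C3 carries the carbonyl oxygen of the lactone.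

A reaction energy here is the product side's energy less the reactant side's, taken between the separate, relaxed molecules of the two sides; geometries, harmonic frequencies and energies are all computed at B3LYP-D3(BJ)/def2-SVP in the gas phase; in this class one molecule becomes two. The correction of this step is -3.4 kcal/mol: its reaction energy is -2.6 kcal/mol in electronic energy and -6.0 kcal/mol with zero-point energy. The correction is a change in zero-point energy, the energy that every vibration keeps even at absolute zero: where one molecule splits, some of its vibrations turn into translation and rotation of the two parts, which takes from the product side's zero-point energy. Whatever the class, over 8,144 computed steps in which one molecule becomes two, the largest with 24 non-hydrogen atoms, the middle one of the corrections is -3.8 kcal/mol; four in five stay between -5.0 kcal/mol and -2.4 kcal/mol; so a step of no known class is estimated by its electronic reaction energy less 3.8 kcal/mol, with 1.4 kcal/mol as the margin. Counting this class alone, 384 steps give a median correction of -3.6 kcal/mol, four in five between -3.8 kcal/mol and -3.1 kcal/mol; this step lies inside that range. On a further step of the class the estimate of the reaction energy with zero-point energy is its electronic reaction energy less 3.6 kcal/mol, give or take 0.5 kcal/mol, as far as that range reaches from the median; a margin here is on the correction alone, not on the reaction energy's own accuracy. The coarser rule, worked on this step, gives -6.4 kcal/mol where the calculation has -6.0 kcal/mol: 0.4 kcal/mol apart, inside the coarser rule's margin of 1.4 kcal/mol. With the class known, -2.6 kcal/mol less 3.6 kcal/mol comes to -6.2 kcal/mol, which leaves 0.2 kcal/mol to the computed -6.0 kcal/mol, inside the class's margin of 0.5 kcal/mol; the nearer estimate is the class's.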